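`[CH3:3][OH:8].N#CC[N:7]=[CH2:6]>>[CH2:3]=[O:8].N#CC[NH:7][CH3:6]`

`[CH3:3][OH:8].Fc1ccccc1[N:7]=[CH2:6]>>[CH2:3]=[O:8].Fc1ccccc1[NH:7][CH3:6]`

One class holds both reactions shown: taken from left to right as drawn, either one is an uncatalysed transfer of two hydrogens from an alcohol to an imine.

Same in both members: methanol stands on the left-hand side, formaldehyde on the right-hand side, and the labels mark the same reacting atoms. Left-hand side, besides methanol: an imine, with C6 doubly bonded to N7. Right-hand side, besides formaldehyde: an amine in which N7 carries the former H8 and a methyl group, C6, that holds H3. New on the right-hand side: H3-C6 and H8-N7 form. Gone from the left-hand side: H3-C3 and O8-H8 break. C3-O8 rises to a double bond and C6-N7 drops to a single bond.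

The one thing that differs is the group on N7: a cyanomethyl group in the cyanomethyl member, a 2-fluorophenyl group in the 2-fluorophenyl member. On each side of each reaction that group is bonded straight to N7, so it stands on an atom whose bonds change. In the cyanomethyl member, a methylene carbon joins N7 to the cyano group. In the 2-fluorophenyl member, a ring carbon is bonded to N7, and the fluorine stands on the ring carbon next to it.

A difference of 1.0 kcal/mol or less is too close to call; above that, the lower reaction energy is the more negative or less positive one; only the kind of energy changes; level and medium stay B3LYP-D3(BJ)/def2-SVP and the gas phase; right-hand side less left-hand side, taken between the separate, relaxed molecules of the two sides: that is either member's reaction energy; neither kind of energy has structures of its own: structures and harmonic frequencies are those of B3LYP-D3(BJ)/def2-SVP; free energy is meant at 298.15 K, with each molecule as an ideal gas at 1 atm.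

For the reaction energy in electronic energy the calculation returns -6.7 kcal/mol for the cyanomethyl member and -10.9 kcal/mol for the 2-fluorophenyl member: a difference of 4.2 kcal/mol, and the 2-fluorophenyl member lies lower.

In free energy the cyanomethyl member shows a reaction energy of -6.3 kcal/mol, the 2-fluorophenyl member one of -10.8 kcal/mol; the difference comes to 4.5 kcal/mol, and the lower value belongs to the 2-fluorophenyl member.

On paper, the 2-fluorophenyl member's reaction forwards and the cyanomethyl member's backwards add up to an exchange, whose energy is the 2-fluorophenyl member's reaction energy less the cyanomethyl member's.

The cyanomethyl member's reaction energy shifts by +0.4 kcal/mol between electronic energy and free energy; the 2-fluorophenyl member's shifts by +0.1 kcal/mol; with its sign, the difference is -4.2 kcal/mol before and -4.5 kcal/mol after the change, 0.3 kcal/mol apart.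

For 136 counted pairs from 126 reactions of the class, 0.3 kcal/mol is the median size of a difference's change, 0.5 kcal/mol that of a reaction energy's shift; in eight pairs out of ten the change is 0.7 kcal/mol or less; a lower member can be named in electronic energy in 93 pairs: in free energy the same member is lower in 89, the other in none, and the call is too close in 4; this pair was itself counted for the class.

Looking ahead to the next pair of this class, no correction is applied: the difference in electronic energy is taken over in free energy, and eight times out of ten that misses by 0.7 kcal/mol or less; the ranking is kept in 89 of 93 ranked pairs; for a single reaction energy the median shift is 0.5 kcal/mol: above a difference's 0.3 kcal/mol, yet under twice that; the 0.7 kcal/mol reflects how the differences scatter, not how accurate the harmonic treatment is.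

For this pair the rule is off by 0.3 kcal/mol, a miss within the 0.7 kcal/mol that covers eight pairs in ten; the 2-fluorophenyl member stays the lower member, in electronic energy and in free energy.

How often such an estimate holds was counted on some computed cases of the class; for further cases it may hold less often.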